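Methyl groups and one fluorinated side chain are what sit on or next to the reacting atoms in `C/[CH:8]=[N+:7](/C)[O-:5].C/[N:1]=[CH:9]/CC(F)(F)F>>C[C@H:8]1[N:7](C)[O:5][C@H:9](CC(F)(F)F)[N:1]1C`. As drawn, from left to right, this step is a 1,3-dipolar cycloaddition of a nitrone to an imine. In the nitrone, C8 carries one hydrogen and a methyl group and is double-bonded to N7. N7 carries another methyl group and a formal positive charge, and its neighbour O5 carries a formal negative charge. In the imine, N1 carries a methyl group and is double-bonded to C9. C9 carries one hydrogen and a methylene group, and that methylene carries the trifluoromethyl group. Two bonds form: C8-N1 joins the nitrone's carbon to the imine's nitrogen, and O5-C9 joins the nitrone's oxygen to the imine's carbon. C8-N7 drops to a single bond, and N1-C9 drops to a single bond. The product is a neutral five-membered ring of C8, N7, O5, C9 and N1. In it, C8 and C9 are both drawn as stereocentres, each bearing one hydrogen. The structures are the gas-phase ones throughout, and a solvent model is laid on them in single-point calculations; every barrier is taken from the separated molecules; the barriers told here are electronic energies, all at B3LYP-D3(BJ)/def2-SVP. This step's barrier stands at 14.5 kcal/mol in the gas phase and at 18.3 kcal/mol in a conductor-like polarizable continuum model of acetonitrile: the change of medium shifts the barrier by +3.8 kcal/mol. Taking the 63 counted steps of the class together, eight of ten shifts lie from +2.4 kcal/mol to +4.8 kcal/mol, around a median of +3.7 kcal/mol; this step, itself counted, lies within that span. For a further step that belongs to this class, add 3.7 kcal/mol to its barrier in the gas phase to estimate the one in the conductor-like model of acetonitrile; the margin on that is 1.3 kcal/mol, the span's greatest distance from the median; the margin is on the shift alone, not on how true the continuum model is. Carried out on this step, the rule gives 14.5 kcal/mol plus 3.7 kcal/mol, that is 18.2 kcal/mol, and the calculation in the conductor-like model of acetonitrile has 18.3 kcal/mol, and that leaves 0.1 kcal/mol, inside the margin; without the 3.7 kcal/mol of the rule the gap is 3.8 kcal/mol.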